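Before any number, let us write down what the forecaster had on the board: the structures, the bonds that change, the level, the medium and the question, and it had nothing from the calculation. The reaction as drawn is `C[C@H](N)/[N+:2]([O-:5])=[N:3]/C.[H][H]>>CC(N)[N:2]([OH:5])[NH:3]C`. Partner A is `C/[N:3]=[N+:2](\[O-:5])[C@H](C)N`, which bears N2, N3 and O5, and partner B is `[H][H]`, which bears Ha and Hb.

We read the drawing together. In partner A, N2 carries O5 and is doubly bonded to N3, with a formal positive charge on N2 and a formal negative charge on O5. So N3, N2 and O5 stand in a row, and the two hydrogens of partner B have to reach its two ends. N3-Ha forms, O5-Hb forms, Hb-Ha breaks and N2-N3 drops to a single bond. At the transition state the reacting atoms N2, N3, Ha, Hb and O5 form a ring of five atoms.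

The forecaster pictured Hb moving as a proton-like species toward O5 and Ha moving as a hydride-like species toward N3. It reasoned that O5 is the most basic site (true only among the reacting atoms, since the free amine is in fact more basic), so O5-Hb should be the shorter of the two forming bonds. The forecaster expected the forming bonds to be partly made and the breaking bond partly broken to a like degree, which should give a central transition state. The forecaster reasoned that a very strong bond would have to break with only partial compensation at the transition state, and it concluded that this should decide the barrier.

Now we go to the saddle point. The calculation locates it with a single imaginary frequency of 1571i cm-1, and along the path the bonds change in one stage. On partner B, we read an Hb-Ha distance of 0.76 Å at the reactant end of the path and an Hb-Ha distance of 1.02 Å at the transition state. For the nitrogen end we set an N3-Ha distance of 1.03 Å at the product end of the path beside an N3-Ha distance of 1.53 Å at the transition state. The forecast of 1.55 Å for N3-Ha was 0.02 Å too long, which counts as a hit. At the oxygen end, an O5-Hb distance of 0.98 Å at the product end of the path stands next to an O5-Hb distance of 1.35 Å at the transition state. The forecast of 1.28 Å for O5-Hb was 0.07 Å too short, which counts as a hit.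

Next we ask how far each bond has come, and the charges are IAO charges and the bond orders are of Wiberg's kind, in the IAO basis, at B3LYP-D3(BJ)/def2-SVP. The saddle point carries an N3-Ha bond order of 0.39 at the transition state, an O5-Hb bond order of 0.42 and an Hb-Ha bond order of 0.48. Around N2 we find an N2-N3 bond order of 1.34 and an N2-O5 bond order of 1.19. On average the three forming and breaking bonds stand at 48% of their change in bond order, with a synchronicity of 0.95 at the transition state. The blind forecast that the transition state would be central holds: this is a central transition state.

We look at the motion across the saddle as well: N3-Ha makes up 26% of the stretching of the three forming and breaking bonds in the imaginary mode, O5-Hb makes up 30% of the stretching of the three forming and breaking bonds in the imaginary mode, and Hb-Ha makes up 44% of the stretching of the three forming and breaking bonds in the imaginary mode.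

That leaves the energies. Energies are given in electronic energy at ωB97M-V/def2-TZVP//B3LYP-D3(BJ)/def2-SVP in the gas phase, unless something else is named, and a barrier is counted from the complex of the two partners. The frontier orbitals come up on the board beside them. Partner A has the HOMO of partner A at -6.7 eV at B3LYP-D3(BJ)/def2-SVP and the LUMO of partner A at -0.9 eV at B3LYP-D3(BJ)/def2-SVP. Partner B has the HOMO of partner B at -11.6 eV at B3LYP-D3(BJ)/def2-SVP and the LUMO of partner B at 1.9 eV at B3LYP-D3(BJ)/def2-SVP. Of the two ways to pair them, the gap from the HOMO of partner B to the LUMO of partner A at B3LYP-D3(BJ)/def2-SVP, 10.7 eV, is larger than the gap from the HOMO of partner A to the LUMO of partner B at B3LYP-D3(BJ)/def2-SVP, 8.7 eV.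

Across the whole step the calculation has a -15.7 kcal/mol reaction energy in electronic energy between the minima at the two ends of the path at ωB97M-V/def2-TZVP//B3LYP-D3(BJ)/def2-SVP in the gas phase. Then we take the climb apart. It opens with 36.9 kcal/mol of electronic energy to distort partner A into its transition-state shape at B3LYP-D3(BJ)/def2-SVP in the gas phase. Next comes 16.6 kcal/mol of electronic energy to distort partner B into its transition-state shape at B3LYP-D3(BJ)/def2-SVP in the gas phase. Against these stands an electronic interaction energy of -13.7 kcal/mol between the two distorted partners at the transition state at B3LYP-D3(BJ)/def2-SVP in the gas phase. The 36.9 kcal/mol of electronic energy to distort partner A, the 16.6 kcal/mol of electronic energy to distort partner B and the electronic interaction energy of -13.7 kcal/mol between them add up to the barrier of 39.8 kcal/mol in electronic energy above the separated molecules at B3LYP-D3(BJ)/def2-SVP in the gas phase. Counted from the complex, with the energies of the top level, the step has a 43.6 kcal/mol barrier in electronic energy above the complex of the two partners at ωB97M-V/def2-TZVP//B3LYP-D3(BJ)/def2-SVP in the gas phase. The blind forecast of 31.0 kcal/mol for the barrier in electronic energy above the complex of the two partners at ωB97M-V/def2-TZVP//B3LYP-D3(BJ)/def2-SVP in the gas phase was 12.6 kcal/mol too low.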